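Bonds to account for, by label, in `C[S@@:4](=[O:7])[S:1][CH2:2]c1c(F)c(F)c(F)c(F)c1F>>C[S:4][OH:7].Fc1c(F)c(F)c([CH:2]=[S:1])c(F)c1F`: H2-O7 forms, while H2-C2 and S1-S4 break. As drawn, from left to right, this step is a syn elimination of a thiosulfinate over five centres, giving a thiocarbonyl compound and a sulfenic acid. The starting material is `C[S@@:4](=[O:7])[S:1][CH2:2]c1c(F)c(F)c(F)c(F)c1F`, and a synthetic chemist can read it from the sulfur end. S4 carries a methyl group, is drawn with a double bond to O7, and has a defined configuration in the drawing. Its remaining drawn bond goes to S1, the second sulfur of the chain. S1 is bonded to C2, a benzylic methylene carbon. C2 bears two hydrogens, H2 and an unlabelled one, and a benzene ring with fluorine on all five of its free positions. The hydrogen that has to move is H2: it leaves C2 and ends up on O7, the oxygen at the far sulfur. At the saddle point the reacting atoms H2, O7, S4, S1 and C2 form a ring of five atoms. S4-O7 drops to a single bond and C2-S1 rises to a double bond. With S1-S4 gone, one molecule has become two. New in the sulfenic acid `C[S:4][OH:7]` is the hydroxyl group on S4, made of O7 and H2. New in the thiocarbonyl compound `Fc1c(F)c(F)c([CH:2]=[S:1])c(F)c1F` is the double bond between C2 and S1, with C2 now bearing one hydrogen beside the fluorinated ring. The geometries come from B3LYP-D3(BJ)/def2-SVP; the barriers, electronic energies in the gas phase, count from the reactant at its lowest located minimum. +10.9 kcal/mol: by so much this step's barrier moves from B3LYP-D3(BJ)/def2-SVP, 15.3 kcal/mol, to ωB97M-V/def2-TZVP, 26.2 kcal/mol. Its class, 96 steps computed alike, has a median of +10.6 kcal/mol for that change, with eight of ten from +9.5 kcal/mol to +11.8 kcal/mol: this step lies inside that span. For a next step computed alike expect the barrier at ωB97M-V/def2-TZVP within 1.2 kcal/mol of its barrier at B3LYP-D3(BJ)/def2-SVP plus the class's median: for eight of ten or more of the counted steps the allowance was enough. Before anything is added, this step's two barriers stand 10.9 kcal/mol apart; the sum comes to 25.9 kcal/mol with the median, 0.3 kcal/mol away: within the allowance. This step belongs to the 96 steps counted.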